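Begin with what sits on the ring at the left of this reaction: `COC(=O)[C:9]1=[C:1](c2cccnc2)[N:10](C)[C:2](=[O:5])[C:4]1=[O:6]>>COC(=O)[C:9](/[C:1](c1cccnc1)=[N:10]/C)=[C:4]=[O:6].[C-:2]#[O+:5]`. You have a five-membered ring of four carbons and one nitrogen. What does each ring atom carry? N10 bears a methyl group, C1 bears a pyridyl group, and C9 bears a methyl ester group. C2 and C4 are carbonyl carbons: C2 holds O5 and is bonded to N10, C4 holds O6 and is bonded to C9, and the two carbonyl groups are joined to each other through C2-C4. The double bond of the ring lies between C9 and C1. As drawn, from left to right, this step is a loss of carbon monoxide from a pyrrole-2,3-dione to an imidoylketene.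

Which bonds have to change? Look at C2. It leaves the ring as the carbon of carbon monoxide, and it is lost from both of its ring neighbours: N10-C2 breaks, and C2-C4 breaks. O5 stays on C2, and C2-O5 becomes the triple bond of the small molecule. What is left at N10 and C4? Each has lost a ring neighbour, and C1 and C9 lie between them in the opened chain. Three bonds of that chain change their order as drawn: N10-C1 rises to a double bond, C9-C1 drops to a single bond, and C4-C9 rises to a double bond. What is new on the right is an imine at C1, with the methyl group on N10, and a ketene at C4, with C9 still bearing the ester group.

Both barriers are electronic energies in the gas phase, counted from the reactant at its lowest located minimum, on geometries from B3LYP-D3(BJ)/def2-SVP. From M06-2X/def2-TZVP to ωB97M-V/def2-TZVP this step's barrier goes from 42.9 kcal/mol to 42.8 kcal/mol: by -0.1 kcal/mol. Among the 176 steps of its class computed alike the median move is +0.1 kcal/mol; between -0.3 kcal/mol and +0.5 kcal/mol lie eight of ten: this step lies inside that span. A small median move, +0.1 kcal/mol: what counts on a next step of this class computed alike is the allowance, 0.4 kcal/mol around the barrier at M06-2X/def2-TZVP with the median added: it held in eight of ten or more of these steps. On this step itself 42.9 kcal/mol with the median added gives 43.0 kcal/mol, 0.2 kcal/mol from the 42.8 kcal/mol at ωB97M-V/def2-TZVP: within that allowance; with nothing added the two barriers lie 0.1 kcal/mol apart; this step is itself among the 176 steps counted.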